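What are the lengths of the two changing bonds at the transition state of the step `C[N:3](Cc1ccc(OC)cc1)[C@@H](CCn1c(oc2ccccc21)=O)C.[CH3:1][Cl:8]>>O(C)c1ccc(cc1)C[N+:3](C)([C@@H](CCn1c(=O)oc2ccccc12)C)[CH3:1].[Cl-:8]`, and how high does that transition state lie?

On seeing the structures, the forecaster reasoned that the lone pair on N3 would attack C1 from the back and that chloride would leave. It reasoned that two neutral molecules would have to separate charge with nothing around them to stabilise it, and that this should weigh on the barrier. The forecaster expected a strongly polarised transition state resembling an ion pair. The separated ions would lie well uphill, so the forecaster expected a clearly stretched carbon-chlorine bond. The forecaster reasoned that the alkyl groups on nitrogen would make it a better donor than ammonia, and that they should lower the barrier. It expected the branched carbon and the benzyl group to cost a little and to make the forming N3-C1 bond a little longer than with small amines. The forecaster judged that the rings and the carbonyl group would be too remote to change this much. The forecaster reasoned that an electronic barrier should come first, and that joining two molecules into one at standard pressure should add a free-energy cost on top.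

The change drawn is a halide displacement at carbon by a tertiary amine. Behind both geometries and energies stands OrbMol v2 (a neural network potential). The zero is the separate molecules, in gas-phase free energy (1 atm, 298 K, Grimme's treatment of low modes), unless noted.

Take the bond that breaks. The computed chloromethane has C1-Cl8 at 1.78 Å at the path's start, and the saddle point has a C1-Cl8 separation of 2.34 Å in the transition state. The forecast of 2.42 Å for C1-Cl8 ended up 0.08 Å too long.

Now the bond that forms. The saddle point shows N3-C1 at 1.93 Å at the saddle point. The guess of 2.00 Å for N3-C1 proved 0.07 Å too long. In the product, the optimised structure shows N3-C1 measuring 1.50 Å at the path's product end.

The geometry at C1 in the saddle point has N3-C1-Cl8 at 176° in the transition structure.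

Next come bond character and charge. GFN2-xTB supplied the Wiberg bond orders and the charges. The two changing bonds show a bond order of 0.43 for N3-C1 at the transition state and a bond order of 0.48 for C1-Cl8. The substrate has given up charge at the saddle point, and the chloromethane has taken up charge at the saddle point.

What remains is the energy. The calculation arrives at a barrier of 41.5 kcal/mol. The blind forecast of 32.0 kcal/mol for the barrier ended up 9.5 kcal/mol too low. The path was traced from a single starting conformer. The potential approximates ωB97M-V/def2-TZVPD.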